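Start with the groups you can read off the drawing, on and next to the reacting atoms: `FC(F)(F)OC[C:6](COC(F)(F)F)=[O+:9][O-:5].C[OH:7]>>C[O:7][C:6](COC(F)(F)F)(COC(F)(F)F)[O:9][OH:5]`. The step drawn here, read from left to right, is an addition of the O-H bond of a single water or alcohol molecule across a carbonyl oxide, computed in the gas phase.

What sits on C6 in `FC(F)(F)OC[C:6](COC(F)(F)F)=[O+:9][O-:5]`? You find two methylene arms, each joined through an oxygen to a trifluoromethyl group, and O9, drawn with a double bond to C6. Are the two arms different? No, they are drawn identical. O9 carries a formal positive charge, and O5, bonded to O9 alone, carries a formal negative charge. And the partner, `C[OH:7]`? That is methanol, in which O7 bears a methyl group and H7.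

Now turn to the right-hand side. What do you see there? One neutral molecule, `C[O:7][C:6](COC(F)(F)F)(COC(F)(F)F)[O:9][OH:5]`, with no formal charges left on O9 or O5. Which bonds are new? There are two. C6-O7 forms, and this joins the oxygen of methanol to the carbon of the carbonyl oxide. O5-H7 forms as well, at the end of the oxygen chain. Which bond is gone? O7-H7 breaks: H7 passes from O7 to O5. C6-O9 drops to a single bond. What does C6 carry on this side? It bears a methoxy group through O7, a hydroperoxy group through O9, and the two methylene arms, all by single bonds.

The comparison is of electronic energies in the gas phase; one set of geometries, optimised at B3LYP-D3(BJ)/def2-SVP, serves both levels; reaction energies are differences between the separate, relaxed molecules of the two sides. From M06-2X/def2-TZVP to ωB97M-V/def2-TZVP this step's reaction energy goes from -54.0 kcal/mol to -51.8 kcal/mol, a shift of +2.2 kcal/mol. Among the 95 steps counted for this class, the same change of level shifts the reaction energy by +1.6 kcal/mol in the median, by +0.5 kcal/mol to +2.2 kcal/mol in eight of ten; this step is among those counted and lies at the upper end of that span. As to a further step of the class, the estimate of the reaction energy at ωB97M-V/def2-TZVP is the value at M06-2X/def2-TZVP plus 1.6 kcal/mol; the margin is 1.1 kcal/mol, that span's farthest reach from its median; that margin is on the change of level alone. On this step: -54.0 kcal/mol plus 1.6 kcal/mol gives -52.4 kcal/mol, where ωB97M-V/def2-TZVP gives -51.8 kcal/mol, 0.6 kcal/mol away, inside the margin.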